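Let us put the step on the board: `CC(C)(C)[C:6]1=[C:9](C(F)(F)F)[C:8](=[O:1])[C:10](=[O:2])[O:3]1>>CC(C)(C)[C:6]([C:9](C(F)(F)F)=[C:8]=[O:1])=[O:3].[C-:10]#[O+:2]`.

Two bonds have to be broken, O3-C10 and C10-C8, and none has to be made between atoms that start apart. Both of them end at C10. That carbon starts with three neighbours, O2, O3 and C8, and ends with O2 alone. The reactant carries a five-membered ring. Reading round it we meet O3, C6, C9, C8 and C10, so cutting at both sides of C10 takes that carbon and its oxygen out of the ring. The right-hand side then shows two molecules where the left shows one.

What stays behind is an open chain that runs O3, C6, C9, C8, O1, and its bonds have to be rewritten. O3-C6 rises to a double bond. C9-C6 drops to a single bond. C8-C9 rises to a double bond, and C8 becomes the central carbon of the ketene. C10-O2 starts as the double bond of a ring carbonyl and ends as the triple bond drawn on the right. The tert-butyl group stays on C6 and the trifluoromethyl group stays on C9.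

As drawn, from left to right, this step is a loss of carbon monoxide from a furan-2,3-dione to an alpha-oxoketene.

Three things are open on our board. Do O3-C10 and C10-C8 change together or one after the other? How high is the climb? Where on the path does the transition state lie?

Before we walk along the path, we fix our terms. Barriers are counted from the minimum at the reactant end of the path; unless something else is named they are given in electronic energy, in the gas phase, at B3LYP-D3(BJ)/def2-SVP. For the bonds, by bond order is meant the Wiberg bond order in the IAO basis.

Our eye goes to C10 and its two ring bonds, and to the energy beside them. 2% into the stretch of the path in which the bonds change, the electronic energy at B3LYP-D3(BJ)/def2-SVP in the gas phase stands at 6.2 kcal/mol above the minimum at the reactant end of the path; O3-C10 is 1.47 Å long (bond order 0.87), C10-C8 is 1.62 Å long (0.84).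

Next we stay with those same two bonds and take up the question of their sequence. Along the path O3-C10 changes before C10-C8. We can mark each of them on the line we have drawn for the path. O3-C10 reaches half of its change at 26% of the stretch of the path in which the bonds change, and C10-C8 reaches half of its change at 43% of that stretch. Along the path the bonds change in one stage.

Now we turn to the top of the climb and ask for its height. The calculation gives a 33.4 kcal/mol barrier in electronic energy above the minimum at the reactant end of the path at B3LYP-D3(BJ)/def2-SVP in the gas phase. Right next to it we write a 32.3 kcal/mol barrier in electronic energy above the minimum at the reactant end of the path at ωB97M-V/def2-TZVP//B3LYP-D3(BJ)/def2-SVP in the gas phase.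

And where along the line does that top stand? The transition state comes at 54% of the stretch of the path in which the bonds change. Judged by how far the bond changes have come, the transition state is late.

There we go back to C10 and read its two bonds to O3 and C8 once more. 54% into the stretch of the path in which the bonds change, the electronic energy at B3LYP-D3(BJ)/def2-SVP in the gas phase stands at 33.4 kcal/mol above the minimum at the reactant end of the path; O3-C10 is 2.11 Å long (bond order 0.20), C10-C8 is 2.15 Å long (0.30).

At 54% of that stretch the path is not yet at its end: the energy there lies 14.0 kcal/mol above the minimum at the product end of the path. For the step as drawn, the board then carries a 19.4 kcal/mol reaction energy in electronic energy between the minima at the two ends of the path at B3LYP-D3(BJ)/def2-SVP in the gas phase. On the same geometries the more reliable ωB97M-V/def2-TZVP gives this step a reaction energy of +12.4 kcal/mol.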